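`[H]/[N:6]=[C:9](/C(=C)C)[CH2:8][C:2](=O)[NH2:1]`

Of the bonds N6-H1, N1-H1 and C8-C2, which have to be made and which broken in `[H]/[N:6]=[C:9](/C(=C)C)[CH2:8][C:2](=O)[NH2:1]>>C=C(C)[C:9]([NH2:6])=[CH2:8].O=[C:2]=[NH:1]`, and what barrier does this step have in two kinds of calculation? The class of this step gathers steps that start from one molecule, drawn from a public data set and recomputed alike, in each of which, as here, a hydrogen-nitrogen bond forms, a carbon-carbon bond breaks, a hydrogen-nitrogen bond breaks, a carbon-carbon single bond becomes a double bond, a carbon-nitrogen single bond becomes a double bond and a carbon-nitrogen double bond becomes a single bond. The sorting looks at the changing bonds and at which of them share an atom, at nothing beyond in the molecule; the members hold up to 10 non-hydrogen atoms. N6-H1 forms, while N1-H1 and C8-C2 break, and the one open-chain reactant parts into two molecules. In that reactant, C2 is the carbonyl carbon of a primary amide: it carries the oxygen by a double bond and is joined by single bonds to N1 and C8. N1 bears two hydrogens, H1 among them. C8 is a methylene group between C2 and C9. C9 is the carbon of an imine, doubly bonded to N6, which bears a hydrogen, and C9 also carries an isopropenyl group. At the saddle point the reacting atoms H1, N1, C2, C8, C9 and N6 form a ring of six atoms. C2-N1 rises to a double bond, C8-C9 rises to a double bond, and C9-N6 drops to a single bond. One product is isocyanic acid, in which C2 bears the oxygen and N1 by double bonds. The other is a diene, in which C9 now bears an amino group, N6 with two hydrogens, and a terminal methylene group, C8, by a double bond. Both barriers are electronic energies in the gas phase, counted from the minimum at the reactant end of the path, on geometries from B3LYP-D3(BJ)/def2-SVP. At B3LYP-D3(BJ)/def2-SVP this step's barrier is 41.6 kcal/mol, at ωB97M-V/def2-TZVP 47.3 kcal/mol: a move by +5.7 kcal/mol. In its class, 46 steps computed alike, the same change comes to +7.7 kcal/mol in the median and to between +5.1 kcal/mol and +9.6 kcal/mol in eight of ten: this step lies inside that span. What to allow for on a next step of this class computed alike: 2.6 kcal/mol around the barrier at B3LYP-D3(BJ)/def2-SVP with the class's median added, as in eight of ten or more of these steps. Left as it stands, this step's 41.6 kcal/mol at B3LYP-D3(BJ)/def2-SVP lies 5.7 kcal/mol from its barrier at ωB97M-V/def2-TZVP; once the median is added the distance is 2.0 kcal/mol (the sum: 49.3 kcal/mol): within the allowance. This step is one of the 46 steps counted.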